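The forecaster saw the two drawn structures, the list of bonds that change, the method and the medium; it saw no energy, no distance and no frequency. The starting material is `C[C:7]#[C:5]C/[C:1](N)=[CH:8]\N`, a chain in which an alkene carbon C8 bearing an amino group is joined to C1, which bears a second amino group, and C1 is linked through a methylene group to the alkyne carbon C5. The ring-closed species is `C[C:7]1=[C-:5]C[C:1](=[NH2+])[C@H:8]1N`. In the drawings C8-C7 forms, so a ring of five atoms closes. C5-C7 drops to a double bond, C1-C8 drops to a single bond and the bond from C1 to its nitrogen rises to a double bond. The drawing puts a formal negative charge on C5 and a formal positive charge on the nitrogen attached to C1.

The forecaster reasoned that the closure separates charge with no surroundings to carry either charge. It thought that the negative carbon has no group to support it, and it mistakenly thought that the positive end could spread over two nitrogen atoms, although C8 is saturated in the ring-closed species and its nitrogen cannot share the charge. The forecaster concluded that the ring-closed species should lie high above the open chain. The transition state was therefore expected to be late, with the new bond already rather short and the alkyne bent. The forecaster argued that the barrier should stay close to the energy cost of the reaction itself.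

The geometry comes first. The calculation locates a saddle point with a single imaginary frequency of 651i cm-1, and the path has a single stage. At that point the calculation gives a C8-C7 distance of 1.96 Å at the transition state, which may be set beside a C8-C7 distance of 1.51 Å at the product end of the path. A word on definitions is needed here: the bond orders are of Wiberg's kind, in the IAO basis and the charges are IAO charges, at B3LYP-D3(BJ)/def2-SVP. The calculation gives a C8-C7 bond order of 0.45 at the transition state, and C8-C7 has made 45% of its change in bond order. The two neighbouring bonds show a C5-C7 bond order of 2.11 and a C1-C8 bond order of 1.25. For the charges on the two carbons that join, the calculation gives -0.11 e on C8 at the reactant end of the path and -0.06 e on C7. At the saddle point it gives -0.14 e on C8 at the transition state and -0.01 e on C7.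

The next question is how high the saddle point lies. On conventions, energies are given in electronic energy at ωB97M-V/def2-TZVP//B3LYP-D3(BJ)/def2-SVP in the gas phase, unless something else is named, and a barrier is counted from the minimum at the reactant end of the path. The calculation gives a barrier of 57.6 kcal/mol in electronic energy above the minimum at the reactant end of the path at ωB97M-V/def2-TZVP//B3LYP-D3(BJ)/def2-SVP in the gas phase. For the whole step it gives a reaction energy of 35.0 kcal/mol in electronic energy between the minima at the two ends of the path at ωB97M-V/def2-TZVP//B3LYP-D3(BJ)/def2-SVP in the gas phase. At this level the barrier lies further above the reaction energy than the forecaster expected.

The verdicts can now be taken item by item. On the length of the new bond: the blind forecast of 2.00 Å for C8-C7 at the transition state came out 0.04 Å too long, which counts as a hit. On the position of the saddle point along the path: the blind forecast that the transition state would be late does not hold: this is a central transition state. On the barrier: the blind forecast of 44.0 kcal/mol for the barrier in electronic energy above the minimum at the reactant end of the path at ωB97M-V/def2-TZVP//B3LYP-D3(BJ)/def2-SVP in the gas phase came out 13.6 kcal/mol too low.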